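`Cl[C:3]#[N+:4][O-:7].CO/[CH:5]=[CH:9]/C=O`

The bonds of this reaction change in a ring of five atoms: C3, N4 and O7 come from one molecule, C5 and C9 from the other. The three-atom unit belongs to `[O-:7][N+:4]#[C:3]Cl`, a nitrile oxide in which C3 carries a chlorine atom and is triple-bonded to N4; N4 bears a formal positive charge and the terminal O7 a formal negative charge. The other molecule, `CO/[CH:5]=[CH:9]/C=O`, is an enal with an (E) double bond between C5 and C9. C5 carries a methoxy group and one hydrogen, and C9 carries a formyl group and one hydrogen. Neither molecule contains a ring. In the reaction, the C3-C9 bond forms and the O7-C5 bond forms, so the three-atom unit is joined at both its ends to the two alkene carbons. In the same step C3-N4 drops to a double bond and C9-C5 drops to a single bond. The chlorine atom, the methoxy group and the formyl group all keep their bonds. The product, `CO[C@H:5]1[O:7][N:4]=[C:3](Cl)[C@@H:9]1C=O`, is an isoxazoline, a five-membered ring that runs O7, N4, C3, C9, C5 and carries no formal charges. The chlorine atom ends up on C3, the ring carbon between N4 and C9. The formyl group stands on C9, the ring carbon next to C3. The methoxy group stands on C5, the ring carbon bonded to O7, so C5 carries two oxygen atoms. C5 and C9 each keep their hydrogen and are drawn as stereocentres with a defined configuration. For this reaction's class there is a card, counted over 40 reactions that we computed ourselves; as drawn, each is a 1,3-dipolar cycloaddition of a nitrile oxide to an alkene, and each has a path that joins its two ends; all of them pair a nitrile oxide with an (E)-1,2-disubstituted alkene, come from parent structures in which the group on the nitrile oxide's carbon and the (E) group on the beta carbon of the enal are varied, and have 9 to 11 non-hydrogen atoms in all. A barrier counts from the separated molecules; all energies are electronic, at ωB97M-V/def2-TZVP//B3LYP-D3(BJ)/def2-SVP in the gas phase. The card's median barrier is 11.9 kcal/mol, and eight of ten of its barriers lie between 8.7 kcal/mol and 16.8 kcal/mol. The card's test on itself: each member is left out in turn and given the median of the others; the mean absolute error is 2.6 kcal/mol, and 45% of the estimates lie within two kcal/mol. The card's estimate for this reaction, made without it, comes to 11.9 kcal/mol. Computed for this reaction itself, the barrier is 8.4 kcal/mol. This barrier lies under the lower end of the span in which eight of ten of the card's barriers lie. The estimate came out 3.5 kcal/mol too high, a miss larger than the card's mean error of 2.6 kcal/mol. At the saddle point, for C3-C9 the card's middle eight tenths run from 2.07 Å to 2.26 Å, the card's estimate is 2.17 Å, the calculated length 2.26 Å; for O7-C5 the card's middle eight tenths run from 2.21 Å to 2.47 Å, the card's estimate is 2.35 Å, the calculated length 2.42 Å. Judged by how far the bond changes have come, the transition state is early.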